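One starting structure, `O=C1C=C[C@]1(F)C(F)F`, opens along two paths, and the two differ only in the geometry of the alkene that each leaves behind. The structure is a ketone with a four-membered ring that holds one carbon-carbon double bond. In the labelled form, `O=[C:3]1[CH:6]=[CH:2][C@:5]1(F)C(F)F`, C3 is the carbonyl carbon, C6 and C2 are the two carbons of the ring double bond, each with one hydrogen, and C5 is the saturated ring carbon. C5 bears a fluorine and a difluoromethyl group, and with C2 and C3 as its ring neighbours it is a stereocentre.

The change on the E-alkene path can be written as `O=[C:3]1[CH:6]=[CH:2][C@:5]1(F)C(F)F>>O=[C:3]=[CH:6]/[CH:2]=[C:5](/F)C(F)F`. The same four bonds change on both paths. C3-C5 breaks, and the ring is open. C3-C6 rises to a double bond, and C3 then carries two double bonds, one to oxygen and one to C6. C2-C5 rises to a double bond. C6-C2 drops to a single bond. The carbon-oxygen double bond stands in the reactant and in the products alike. In both products C5 has three neighbours, and the stereocentre is gone.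

The fork lies at the new double bond, which fixes the groups on C5 in place. The E-alkene path ends in `O=[C:3]=[CH:6]/[CH:2]=[C:5](/F)C(F)F`, with the fluorine across the double bond from C6 and the difluoromethyl group on the side of C6. The Z-alkene path ends in `O=[C:3]=[CH:6]/[CH:2]=[C:5](\F)C(F)F`, with the fluorine on the side of C6 and the difluoromethyl group across from it. The list of bonds cannot tell the two paths apart, and the alkene geometry that gives them their names is what separates them. Three questions stay open. How high is the barrier on each path? How do the two products compare in energy? And what can be said of the two transition states themselves?

For the energies, energies are given in electronic energy at ωB97M-V/def2-TZVP//B3LYP-D3(BJ)/def2-SVP in the gas phase, unless something else is named, and a barrier is counted from the reactant at its lowest located minimum. For the electronic description, charges are IAO charges and bond orders are Wiberg bond orders in the IAO basis, at B3LYP-D3(BJ)/def2-SVP. Each path passes through its own transition state between the ring and the open chain. How far along has each path come at that point? The transition state is late in both paths.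

Both paths start from the one reactant. Going from the E-alkene path to the Z-alkene path raises the barrier in electronic energy above the reactant at its lowest located minimum at ωB97M-V/def2-TZVP//B3LYP-D3(BJ)/def2-SVP in the gas phase by 9.7 kcal/mol, from 27.2 kcal/mol to 36.9 kcal/mol. The E-alkene path is favoured over the Z-alkene path, of the paths computed.

Now the two products. The reaction energy in electronic energy between the separate, relaxed molecules of the two sides at ωB97M-V/def2-TZVP//B3LYP-D3(BJ)/def2-SVP in the gas phase on the Z-alkene path, -4.4 kcal/mol, is lower than that on the E-alkene path, -1.3 kcal/mol.

The two ends of the breaking bond are C3 and C5, and these are the atoms to look at in the saddle points. The two paths are about the same in the charge on C3 and the charge on C5, all at the transition state.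

The two saddle points can be compared again with the method that optimised them, and the barrier in electronic energy above the reactant at its lowest located minimum at B3LYP-D3(BJ)/def2-SVP in the gas phase on the Z-alkene path, 33.4 kcal/mol, is higher than that on the E-alkene path, 23.1 kcal/mol.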